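Two reactions: `c1coc([C:8](=[O:1])[SiH3:2])n1>>c1coc([C:8][O:1][SiH3:2])n1` and `C1COC([C:8](=[O:1])[SiH3:2])O1>>C1COC([C:8][O:1][SiH3:2])O1`.

The two reactions shown share their class: either one, taken from left to right as drawn, is a 1,2-shift of silicon from carbon to oxygen in an acylsilane.

One group is changed between the two reactions: the ring on C8. In the oxazol-2-yl member it is a five-membered ring holding one oxygen and one nitrogen, joined through the ring carbon between those two atoms and drawn with two ring double bonds. In the 1,3-dioxolan-2-yl member it is a five-membered ring holding two oxygens, joined through the saturated ring carbon between them. The left-hand side of each reaction is the acylsilane, with C8 bearing the ring, the silyl group and a doubly bonded O1. On the right-hand side, the silyl group is on O1, and C8 has two neighbours, the ring and O1. In both members, Si2-O1 forms, Si2-C8 breaks and C8-O1 drops to a single bond. On both sides the changed ring is bonded directly to C8, an atom whose bonds change.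

Reactants and products keep the structures optimised at B3LYP-D3(BJ)/def2-SVP, where their harmonic frequencies are computed as well; for both members the reaction energy is taken between the reactant and the product, each at its lowest located minimum, right-hand side less left-hand side; reaction energies are ranked with their signs, the more negative being the lower, and not ranked at 1.0 kcal/mol or less apart; neither the level nor the medium changes: each number is a reaction energy at B3LYP-D3(BJ)/def2-SVP in the gas phase; the zero-point-corrected energy of a molecule is its electronic energy together with what its harmonic vibrations hold at absolute zero.

In electronic energy the reaction energy of the oxazol-2-yl member is 34.6 kcal/mol and that of the 1,3-dioxolan-2-yl member 36.3 kcal/mol: a difference of 1.7 kcal/mol, and the oxazol-2-yl member lies lower.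

The oxazol-2-yl member has a reaction energy of 34.2 kcal/mol in the zero-point-corrected energy, the 1,3-dioxolan-2-yl member one of 36.0 kcal/mol; the oxazol-2-yl member's reaction energy is the lower of the two, by 1.8 kcal/mol.

The difference, the 1,3-dioxolan-2-yl member's reaction energy less the oxazol-2-yl member's, is what a formal exchange would cost or give: the 1,3-dioxolan-2-yl member's reaction forwards together with the oxazol-2-yl member's backwards.

As the kind of energy changes, the oxazol-2-yl member's reaction energy shifts by -0.4 kcal/mol, the 1,3-dioxolan-2-yl member's by -0.3 kcal/mol; with its sign, the difference is +1.7 kcal/mol before and +1.8 kcal/mol after the change, 0.1 kcal/mol apart.

The count for this class covers 98 pairs built from 80 reactions: signs aside, the median is 0.7 kcal/mol for a reaction energy's shift and 0.1 kcal/mol for a difference's change, and 0.2 kcal/mol bounds the change in eight pairs out of ten; 47 pairs can be ranked in electronic energy, and in the zero-point-corrected energy the ranking is unchanged in 44, reversed in none and lost, as too close, in 3; that count includes this pair.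

In the case of one more pair from this class, carry the difference in electronic energy over unchanged; eight times out of ten the difference in the zero-point-corrected energy lies within 0.2 kcal/mol of that; the lower member stays the lower in 44 of 47 pairs that can be ranked; the 0.1 kcal/mol of a difference compares with 0.7 kcal/mol for a reaction energy on its own: at least double; whether the harmonic treatment is right in itself, these counts do not say.

Held against that rule, this pair's difference changes by 0.1 kcal/mol, within the rule's 0.2 kcal/mol; the ranking is the same both times: the oxazol-2-yl member lies lower in electronic energy and in the zero-point-corrected energy.

How often such an estimate holds was counted on some computed cases of the class; for further cases it may hold less often.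

B3LYP-D3(BJ)/def2-SVP puts the electronic reaction energies too high: on the same geometries ωB97M-V/def2-TZVP gives +28.7 kcal/mol for the oxazol-2-yl member and +29.3 kcal/mol for the 1,3-dioxolan-2-yl member. By those values the two reaction energies are too close to rank. With zero-point energy, by the same corrections as above, they become +28.3 kcal/mol for the oxazol-2-yl member and +29.0 kcal/mol for the 1,3-dioxolan-2-yl member, so there the two reaction energies are too close to rank.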